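The structures come first: `CCC[CH2:5][OH:8].C[C@H](C(F)F)[CH:6]=[O:4]>>CCC[CH:5]=[O:8].C[C@H](C(F)F)[CH2:6][OH:4]`. On the left, C5 is the end carbon of a straight chain of four carbons; a propyl group sits on it, along with the hydroxyl oxygen O8, which carries H8, and the hydrogen H5. The partner has its reacting carbon C6 in an aldehyde group, double-bonded to O4, and next to C6 stands a stereocentre that bears a methyl group and a difluoromethyl group. Reading across the arrow, H5 leaves C5 for C6 and H8 leaves O8 for O4, so H5-C5 and O8-H8 break, and H5-C6 and H8-O4 form. C5-O8 rises to a double bond and C6-O4 drops to a single bond.

The step drawn here, read from left to right, is an uncatalysed transfer of two hydrogens from an alcohol to a carbonyl group.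

What height does the calculation assign to this exchange, and how far does that number differ from one level to another? What reaction energy stands beside each barrier? The saddle point and the minima on both sides were optimised once, at B3LYP-D3(BJ)/def2-SVP, and each further level named below is a single point on those structures. Here the level is B3LYP-D3(BJ)/def2-SVP in the gas phase, energies are told in electronic energy and a barrier is measured from the separated molecules, save where something else is named. The optimised structures have a barrier of 15.8 kcal/mol in electronic energy above the separated molecules at B3LYP-D3(BJ)/def2-SVP in the gas phase. Beside it stands a -4.2 kcal/mol reaction energy in electronic energy between the separate, relaxed molecules of the two sides at B3LYP-D3(BJ)/def2-SVP in the gas phase.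

The first single point to take up changes the basis set alone: B3LYP-D3(BJ)/def2-TZVP. This single point shows a barrier of 21.1 kcal/mol in electronic energy above the separated molecules at B3LYP-D3(BJ)/def2-TZVP//B3LYP-D3(BJ)/def2-SVP in the gas phase. Its companion is a -3.2 kcal/mol reaction energy in electronic energy between the separate, relaxed molecules of the two sides at B3LYP-D3(BJ)/def2-TZVP//B3LYP-D3(BJ)/def2-SVP in the gas phase. From B3LYP-D3(BJ)/def2-SVP to B3LYP-D3(BJ)/def2-TZVP//B3LYP-D3(BJ)/def2-SVP the barrier, counted from the separated molecules, rises by 5.3 kcal/mol; both barriers are in electronic energy in the gas phase.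

A second basis set appears in B3LYP/6-31G(d), a level that also lacks the dispersion term. Here the step has a barrier of 24.8 kcal/mol in electronic energy above the separated molecules at B3LYP/6-31G(d)//B3LYP-D3(BJ)/def2-SVP in the gas phase. With it comes a -3.8 kcal/mol reaction energy in electronic energy between the separate, relaxed molecules of the two sides at B3LYP/6-31G(d)//B3LYP-D3(BJ)/def2-SVP in the gas phase. From B3LYP-D3(BJ)/def2-SVP to B3LYP/6-31G(d)//B3LYP-D3(BJ)/def2-SVP the barrier, counted from the separated molecules, rises by 9.0 kcal/mol; both barriers are in electronic energy in the gas phase.

Another functional name enters with PBE0-D3(BJ)/def2-TZVP, which returns to the basis set of the first single point. The step now shows a barrier of 17.9 kcal/mol in electronic energy above the separated molecules at PBE0-D3(BJ)/def2-TZVP//B3LYP-D3(BJ)/def2-SVP in the gas phase. Next to it stands a -3.1 kcal/mol reaction energy in electronic energy between the separate, relaxed molecules of the two sides at PBE0-D3(BJ)/def2-TZVP//B3LYP-D3(BJ)/def2-SVP in the gas phase. From B3LYP-D3(BJ)/def2-SVP to PBE0-D3(BJ)/def2-TZVP//B3LYP-D3(BJ)/def2-SVP the barrier, counted from the separated molecules, rises by 2.1 kcal/mol; both barriers are in electronic energy in the gas phase.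

The final single point, with that basis set again, assigns the step a barrier of 24.6 kcal/mol in electronic energy above the separated molecules at ωB97M-V/def2-TZVP//B3LYP-D3(BJ)/def2-SVP in the gas phase. The two sides are separated by a -3.4 kcal/mol reaction energy in electronic energy between the separate, relaxed molecules of the two sides at ωB97M-V/def2-TZVP//B3LYP-D3(BJ)/def2-SVP in the gas phase. From B3LYP-D3(BJ)/def2-SVP to ωB97M-V/def2-TZVP//B3LYP-D3(BJ)/def2-SVP the barrier, counted from the separated molecules, rises by 8.8 kcal/mol; both barriers are in electronic energy in the gas phase.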